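What barrier does the calculation give for `OC[C:6](/[CH:7]=[CH:8]/CCC[CH:1]=[CH2:5])=[CH2:3]>>OC[C:6]1=[CH:7][C@@H:8]2CCC[C@H:1]2[CH2:5][CH2:3]1`, and how much does that number depend on the level of theory?

Start with the bonds. Two have to be made: C8-C1 and C3-C5. Nothing has to be cut outright, yet the drawing changes in four other places: C6-C3, C1-C5 and C8-C7 each drop to a single bond, while C7-C6 rises to a double bond. Now read the reactant along its chain. C3, C6, C7 and C8 form the diene, and C6 also carries the hydroxymethyl group. Three methylene groups lead from C8 to C1, and C1 and C5 hold the remaining double bond. The drawn product has a six-membered ring of C1, C3, C5, C6, C7 and C8, and a five-membered ring that shares C1 and C8 with it.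

The step drawn here, read from left to right, is an intramolecular Diels-Alder reaction.

Where does the geometry come from? The saddle point and the minima on both sides were optimised at B3LYP-D3(BJ)/def2-SVP, and each further level below is a single point on those geometries. This saddle point has a trans ring fusion.

What follows is electronic energy at B3LYP-D3(BJ)/def2-SVP in the gas phase, with each barrier counted from the reactant at its lowest located minimum, wherever nothing else is named. So how high is the pass, and how far down does the path end? For the crossing, the calculation arrives at a barrier of 24.2 kcal/mol above the reactant at its lowest located minimum, in electronic energy at B3LYP-D3(BJ)/def2-SVP in the gas phase. The far side of the path brings a reaction energy that comes to -32.8 kcal/mol between the reactant and the product, each at its lowest located minimum, in electronic energy at B3LYP-D3(BJ)/def2-SVP in the gas phase.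

Those are the numbers of one level, and two questions are open. What does each other level give for the barrier and the reaction energy on these same geometries? And how far does each barrier lie from the one you have just seen? Let us take the levels one name at a time.

Begin with M06-2X/6-311+G(d,p). The crossing now stands at a barrier of 27.9 kcal/mol above the reactant at its lowest located minimum, in electronic energy at M06-2X/6-311+G(d,p)//B3LYP-D3(BJ)/def2-SVP in the gas phase. For the whole step, this level has a reaction energy that comes to -34.1 kcal/mol between the reactant and the product, each at its lowest located minimum, in electronic energy at M06-2X/6-311+G(d,p)//B3LYP-D3(BJ)/def2-SVP in the gas phase. Set against B3LYP-D3(BJ)/def2-SVP, M06-2X/6-311+G(d,p)//B3LYP-D3(BJ)/def2-SVP raises the barrier, counted from the reactant at its lowest located minimum, by 3.7 kcal/mol; both barriers are in electronic energy in the gas phase.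

Turn to PBE0-D3(BJ)/def2-TZVP. Here the step has a barrier of 23.3 kcal/mol above the reactant at its lowest located minimum, in electronic energy at PBE0-D3(BJ)/def2-TZVP//B3LYP-D3(BJ)/def2-SVP in the gas phase. Its product end lies at a reaction energy that comes to -39.1 kcal/mol between the reactant and the product, each at its lowest located minimum, in electronic energy at PBE0-D3(BJ)/def2-TZVP//B3LYP-D3(BJ)/def2-SVP in the gas phase. Set against B3LYP-D3(BJ)/def2-SVP, PBE0-D3(BJ)/def2-TZVP//B3LYP-D3(BJ)/def2-SVP moves the barrier, counted from the reactant at its lowest located minimum, by 0.9 kcal/mol: the two values count as about the same; both barriers are in electronic energy in the gas phase.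

What about ωB97M-V/def2-TZVP? The same saddle point carries a barrier of 29.1 kcal/mol above the reactant at its lowest located minimum, in electronic energy at ωB97M-V/def2-TZVP//B3LYP-D3(BJ)/def2-SVP in the gas phase. The step as a whole comes with a reaction energy that comes to -35.9 kcal/mol between the reactant and the product, each at its lowest located minimum, in electronic energy at ωB97M-V/def2-TZVP//B3LYP-D3(BJ)/def2-SVP in the gas phase. Set against B3LYP-D3(BJ)/def2-SVP, ωB97M-V/def2-TZVP//B3LYP-D3(BJ)/def2-SVP raises the barrier, counted from the reactant at its lowest located minimum, by 4.9 kcal/mol; both barriers are in electronic energy in the gas phase.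

The last two levels differ in their basis set, so keep them side by side. With ωB97X-D/6-311+G(d,p) the step shows a barrier of 29.7 kcal/mol above the reactant at its lowest located minimum, in electronic energy at ωB97X-D/6-311+G(d,p)//B3LYP-D3(BJ)/def2-SVP in the gas phase, and its far end shows a reaction energy that comes to -36.3 kcal/mol between the reactant and the product, each at its lowest located minimum, in electronic energy at ωB97X-D/6-311+G(d,p)//B3LYP-D3(BJ)/def2-SVP in the gas phase. Set against B3LYP-D3(BJ)/def2-SVP, ωB97X-D/6-311+G(d,p)//B3LYP-D3(BJ)/def2-SVP raises the barrier, counted from the reactant at its lowest located minimum, by 5.5 kcal/mol; both barriers are in electronic energy in the gas phase. With ωB97X-D/def2-TZVP the step shows a barrier of 30.5 kcal/mol above the reactant at its lowest located minimum, in electronic energy at ωB97X-D/def2-TZVP//B3LYP-D3(BJ)/def2-SVP in the gas phase, and its far end shows a reaction energy that comes to -35.2 kcal/mol between the reactant and the product, each at its lowest located minimum, in electronic energy at ωB97X-D/def2-TZVP//B3LYP-D3(BJ)/def2-SVP in the gas phase. Set against B3LYP-D3(BJ)/def2-SVP, ωB97X-D/def2-TZVP//B3LYP-D3(BJ)/def2-SVP raises the barrier, counted from the reactant at its lowest located minimum, by 6.3 kcal/mol; both barriers are in electronic energy in the gas phase.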